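Which groups sit on the carbons that react? On one side stands `O=[C:1]=[CH:7]Br`: its C7 carries a bromine atom and a hydrogen and is doubly bonded to C1, a carbonyl carbon. Beside it stands `CC(C)[C:9](C)=[C:2]=O`: its C9 carries a methyl group and an isopropyl group and is doubly bonded to C2, again a carbonyl carbon. The other side holds one molecule, `CC(C)[C@:9]1(C)[C:1](=O)[C@@H:7](Br)[C:2]1=O`.

As drawn, from left to right, this step is a [2+2] cycloaddition of two ketenes to a cyclobutane-1,3-dione.

Which bonds are new on the product side? Two bonds form. C7-C2 joins the carbon bearing bromine to the carbonyl carbon of the other ketene, and C1-C9 joins the remaining carbonyl carbon to the carbon bearing the methyl and isopropyl groups.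

Which bonds are gone? As drawn, no bond is gone entirely. C7-C1 drops to a single bond, and C9-C2 drops to a single bond.

What ring results? The four-membered ring runs C9, C1, C7, C2 and back to C9, so C7 and C9 each lie between the two carbonyl carbons. The product is drawn with a defined configuration at C9 and at C7.

All energies are electronic energies in the gas phase; each reaction energy is taken between the separate, relaxed molecules of the two sides; one set of geometries, optimised at B3LYP-D3(BJ)/def2-SVP, serves both levels. From B3LYP/def2-SVP to B3LYP-D3(BJ)/def2-SVP this step's reaction energy goes from -26.6 kcal/mol to -34.3 kcal/mol, a shift of -7.7 kcal/mol. Within the class, over 52 counted steps, the shift has a median of -7.3 kcal/mol, eight of ten from -7.9 kcal/mol to -5.2 kcal/mol; this step, one of those counted, lies inside that span. Given a further step of the class, its reaction energy at B3LYP/def2-SVP less 7.3 kcal/mol stands for the one at B3LYP-D3(BJ)/def2-SVP; 2.1 kcal/mol is the margin, that span's farthest reach from its median; what the margin covers is the shift's spread among the counted steps, not the error of either level. Applied to this step, the rule turns -26.6 kcal/mol into -33.9 kcal/mol (less 7.3 kcal/mol); at B3LYP-D3(BJ)/def2-SVP the calculation gives -34.3 kcal/mol, 0.4 kcal/mol away, inside the margin.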